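`[H]/N=[C:4](\C)[C:2](=O)/[CH:1]=[CH:5]\N`

Question: what does replacing the hydrogen on C1 by a methyl group do to the barrier of this one-step shift of a carbon group, and what do the two transition states show?

Read the structures as drawn. The hydrogen member is `[H]/N=[C:4](\C)[C:2](=O)/[CH:1]=[CH:5]\N>>[H]/N=[C:4](\C)[CH:5](N)[CH:1]=[C:2]=O`, and the methyl member is `[H]/N=[C:4](\C)[C:2](=O)/[C:1](C)=[CH:5]\N>>[H]/N=[C:4](\C)[CH:5](N)[C:1](C)=[C:2]=O`. In each reactant the carbonyl carbon C2 carries the oxygen, the imine carbon C4 and the alkene carbon C1. C1 is doubly bonded to C5, and C5 bears the amino group. C4 carries a methyl group and the imine nitrogen. Between reactant and product C4-C5 forms and C2-C4 breaks. In the product C5 holds the amino group and C4, and the C2-C1 bond rises to a double bond while the C1-C5 bond drops to a single bond. The four reacting atoms form a ring of four at the transition state. The varied group sits on C1. C1 takes part in neither the forming nor the breaking bond, and it is bonded to one atom of each, namely C2 and C5.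

From the structures alone the forecaster reasoned that C1 is the middle carbon of a delocalised three-carbon unit at the transition state, and it reasoned that a methyl group there should stabilise the partial charge by donation and polarisability. The forecaster argued that a carbon substituent should stabilise the ketene product, so the transition state would inherit part of that gain. It thought that the methyl group might also raise the reactant a little. The methyl member was therefore expected to have the easier step, by a margin that the forecaster put into a number.

On the energies, unless something else is named, an energy here is an electronic energy at B3LYP-D3/TZVP in the gas phase, and a barrier is counted from the reactant as the data set optimised it on its own. The energies are the RGD1 data set's own, at B3LYP-D3/TZVP; the set assigned each saddle point to its reaction with a trained classifier and reports no path followed from any of them at a DFT level; bond orders and charges are ours, at B3LYP-D3(BJ)/def2-SVP on the data set's geometries. On the two barriers: the blind forecast that the methyl member would have the lower barrier holds: the barrier in electronic energy at B3LYP-D3/TZVP in the gas phase (above the reactant as the data set optimised it on its own) for the hydrogen member, 71.5 kcal/mol, is higher than that for the methyl member, 66.7 kcal/mol. From one member to the other, the calculation gives that the barrier in electronic energy at B3LYP-D3/TZVP in the gas phase (above the reactant as the data set optimised it on its own) of the methyl member lies 4.8 kcal/mol below that of the hydrogen member. On the size of the gap: the blind forecast of 2.0 kcal/mol for the gap by which the methyl member would lie below the other, both barriers taken in electronic energy at B3LYP-D3/TZVP in the gas phase (above the reactant as the data set optimised it on its own), came out 2.8 kcal/mol too small.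

Now the two product sides: the calculation gives that the reaction energy in electronic energy at B3LYP-D3/TZVP in the gas phase (between the molecules of the two sides, each as the data set optimised it on its own) for the methyl member, 19.0 kcal/mol, is lower than that for the hydrogen member, 23.4 kcal/mol.

Now the two saddle points, taking C4-C5 and C2-C4 in turn; by bond order is meant the Wiberg bond order in the IAO basis, at B3LYP-D3(BJ)/def2-SVP on the data set's geometries. On the position of each, the calculation gives that the transition state is central in both members. Set side by side, the two members are about the same in the mean share of their change in bond order that the two forming and breaking bonds have made, the share of its change in bond order that C4-C5 has made, the share of its change in bond order that C2-C4 has made and the synchronicity, all at the transition state.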